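What bonds change in the step `C[N:6]([N:7]=O)[CH:2](C)[CH2:4]C>>C/[N:6]=[CH:2]\C.C[CH2:4][N:7]=O`, and what does the calculation give for its barrier?

C4-N7 has to be made, C2-C4 and N6-N7 have to be broken, and C2-N6 rises to a double bond. The steps of its class are taken from two public data sets and computed anew: those in which the same pattern of bonds between the same elements forms, breaks and changes in order.

The reactant `C[CH2:4][CH:2](C)[N:6](C)[N:7]=O` is a nitrosamine. Its amine nitrogen N6 carries three groups: a methyl group, the nitroso group through N7, and a secondary butyl group through C2. N7 bears the oxygen by a double bond, and N6 is its one other neighbour. C2 is the branching carbon of the butyl chain: besides its bonds to N6 and C4, it carries one hydrogen and a methyl group. C4 is a methylene carbon, carrying two hydrogens and the terminal methyl group of the chain.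

The four reacting atoms are therefore two carbons and two nitrogens, joined in the reactant as an open chain that runs from C4 through C2 and N6 to N7. The two ends of that chain, C4 and N7, are the atoms that have to become bonded. No bond to hydrogen and no bond to oxygen stands among the changes, and each of the three methyl groups keeps its place on its own atom. At the saddle point the reacting atoms form a ring of four atoms.

One molecule gives two. The imine `C/[CH:2]=[N:6]\C` is new in its double bond between C2 and N6, and C2 now bears one hydrogen and a methyl group as its only substituents. Nitrosoethane `C[CH2:4][N:7]=O` is new in the bond C4-N7, and the nitroso nitrogen now bears an ethyl group where the reactant had N6.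

On geometries from B3LYP-D3(BJ)/def2-SVP throughout: electronic energies in the gas phase, with barriers from the minimum at the reactant end of the path. This step's barrier reads 88.1 kcal/mol at B3LYP/def2-SVP and 86.3 kcal/mol at B3LYP-D3(BJ)/def2-SVP, a move by -1.8 kcal/mol. Among the 48 steps of its class computed alike the median move is -0.7 kcal/mol; between -1.4 kcal/mol and 0.0 kcal/mol lie eight of ten: this step lies under the lower end of that span. A next step of this class computed alike: its barrier at B3LYP/def2-SVP plus the class's median, give or take 0.7 kcal/mol, is what to expect at B3LYP-D3(BJ)/def2-SVP: it held in eight of ten or more of these steps. For this step the sum did not come within the allowance: 87.4 kcal/mol, 1.1 kcal/mol from its barrier at B3LYP-D3(BJ)/def2-SVP; taken as it is, the barrier at B3LYP/def2-SVP misses that at B3LYP-D3(BJ)/def2-SVP by 1.8 kcal/mol; this step is one of the 48 steps counted.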